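In `C[C:7]#[C:1][C:9](C)(C)[CH:8]=O` the carbon C9 carries two methyl groups, the aldehyde carbon C8 and the alkyne carbon C1. The triple bond runs from C1 to C7, and C7 ends in a methyl group. In `C[C:7](=[C:1]=[C:9](C)C)[CH:8]=O` the aldehyde carbon sits on C7, and C9, C1 and C7 make up an allene.

Which bonds have to change for that? C9-C8 breaks and C8-C7 forms: the aldehyde group leaves the carbon with the two methyl groups and arrives at the other end of the alkyne. C9-C1 rises to a double bond, and C1-C7 drops to a double bond. No other atom of the molecule changes its neighbours.

What shape does the saddle point take? C8 is held between C9 and C7 while C1 links these two, so the reacting atoms C9, C1, C7 and C8 form a ring of four atoms there. The saddle point and the minima on both sides of it were optimised at B3LYP-D3(BJ)/def2-SVP; each of the other levels is a single point on those geometries.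

How high is the climb, and how does its number depend on the level named with it? A convention comes before any energy: what follows is electronic energy at B3LYP-D3(BJ)/def2-SVP in the gas phase wherever nothing else is named, with each barrier counted from the minimum at the reactant end of the path.

What happens when the dispersion term is left out? In the calculation, going from B3LYP-D3(BJ)/def2-SVP to B3LYP/def2-SVP//B3LYP-D3(BJ)/def2-SVP, in electronic energy in the gas phase, moves the barrier, counted from the minimum at the reactant end of the path, by 0.1 kcal/mol, which counts as about the same.

What does the next level do? Here going from B3LYP-D3(BJ)/def2-SVP to M06-2X/def2-TZVP//B3LYP-D3(BJ)/def2-SVP, in electronic energy in the gas phase, moves the barrier, counted from the minimum at the reactant end of the path, by 0.8 kcal/mol, which counts as about the same.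

And the remaining one? For it, going from B3LYP-D3(BJ)/def2-SVP to ωB97M-V/def2-TZVP//B3LYP-D3(BJ)/def2-SVP, in electronic energy in the gas phase, raises the barrier, counted from the minimum at the reactant end of the path, by 2.4 kcal/mol.

Which barriers stand behind these shifts? Computed level by level, with the saddle point and the minima on both sides kept as optimised at B3LYP-D3(BJ)/def2-SVP, the barrier in electronic energy above the minimum at the reactant end of the path in the gas phase comes to 51.6 kcal/mol at B3LYP-D3(BJ)/def2-SVP, 51.7 kcal/mol at B3LYP/def2-SVP, 52.4 kcal/mol at M06-2X/def2-TZVP and 53.9 kcal/mol at ωB97M-V/def2-TZVP.

How do the two ends of the path compare in energy? The geometry's own level yields a reaction energy of -6.6 kcal/mol in electronic energy between the minima at the two ends of the path at B3LYP-D3(BJ)/def2-SVP in the gas phase. Next stands a reaction energy of -7.2 kcal/mol in electronic energy between the minima at the two ends of the path at B3LYP/def2-SVP//B3LYP-D3(BJ)/def2-SVP in the gas phase. Then comes a reaction energy of -1.7 kcal/mol in electronic energy between the minima at the two ends of the path at M06-2X/def2-TZVP//B3LYP-D3(BJ)/def2-SVP in the gas phase. The series closes with a reaction energy of -2.9 kcal/mol in electronic energy between the minima at the two ends of the path at ωB97M-V/def2-TZVP//B3LYP-D3(BJ)/def2-SVP in the gas phase.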